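`[CH2:1]=[S+:2][O-:3].C[C:6](C)=[CH:7]c1ccncc1`

What does the group on C7 do to the barrier of this cycloaddition, and what else shifts from one member of the series to the next?

Good question, and the place to begin is the drawings, with no energy in sight yet. Every member has the same small partner, `[CH2:1]=[S+:2][O-:3]`: a methylene end, C1, joined to a positively charged sulfur, S2, which carries a negatively charged oxygen, O3. The alkene has two methyl groups on C6, and on C7 it has one hydrogen and the group that varies. With labels on the reacting atoms, the 4-pyridyl member runs `[CH2:1]=[S+:2][O-:3].C[C:6](C)=[CH:7]c1ccncc1>>C[C:6]1(C)[CH2:1][S:2][O:3][C@@H:7]1c1ccncc1`.

Follow the atoms through that scheme with me. Two new bonds form, C1-C6 and O3-C7. C6-C7 drops to a single bond, and C1-S2 drops to a single bond as well. The product ring has five atoms, and going around it you meet C6, C1, S2, O3 and C7. The methyl groups remain on C6, and the varied group remains on C7. Notice where the variation sits: directly on a reacting atom, the alkene carbon that receives O3.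

Now meet the four alkenes. The 4-pyridyl member is `C[C:6](C)=[CH:7]c1ccncc1`, and the 3-pyridyl member is `C[C:6](C)=[CH:7]c1cccnc1`. Both put a six-membered ring with one nitrogen on C7. They differ in where that nitrogen stands: in the 4-pyridyl ring it lies opposite the ring carbon bonded to C7, and in the 3-pyridyl ring a single ring carbon separates it from that attachment carbon. The oxazol-2-yl member, `C[C:6](C)=[CH:7]c1ncco1`, has a five-membered ring, and the ring carbon bonded to C7 sits between the ring nitrogen and the ring oxygen. The trifluoromethyl member, `C[C:6](C)=[CH:7]C(F)(F)F`, has a carbon with three fluorines on C7 and no ring at all. As drawn, then, there are two groups: three members with a ring on C7, and one without.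

What might the drawings alone suggest about the barriers? The forecaster reasoned that a ring conjugated with the alkene should take up charge at C7. The forecaster judged that the nitrogen of the 4-pyridyl ring should do this most efficiently from its place opposite the attachment, and that this member should have the lowest barrier. The oxazol-2-yl ring was expected just behind it, with an electron-poor attachment carbon and a compact shape. The forecaster thought that the 3-pyridyl ring would work mostly by induction, and that its effect would be weaker. The trifluoromethyl group was expected to give the highest barrier; the forecaster argued that it would offer no conjugation at all.

Now we need energies, and you should know what they mean. Unless something else is named, an energy here is an electronic energy at ωB97M-V/def2-TZVP on geometries from B3LYP-D3(BJ)/def2-SVP in the gas phase, and a barrier is counted from the separated molecules.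

Here are the barriers themselves. The blind forecast that the barriers would rise in the order the 4-pyridyl member, the oxazol-2-yl member, the 3-pyridyl member and the trifluoromethyl member does not hold: in rising order of the barrier in electronic energy above the separated molecules at ωB97M-V/def2-TZVP//B3LYP-D3(BJ)/def2-SVP in the gas phase: the oxazol-2-yl member, 20.6 kcal/mol; the 3-pyridyl member, 23.0 kcal/mol, and the 4-pyridyl member, 23.2 kcal/mol, and the trifluoromethyl member, 23.9 kcal/mol, about the same. The calculation gives a range of 3.3 kcal/mol between the lowest and the highest value of the barrier in electronic energy above the separated molecules at ωB97M-V/def2-TZVP//B3LYP-D3(BJ)/def2-SVP in the gas phase in the series.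

With the barriers in place, you can take other quantities one at a time and hold each against them. Start with the reaction energy. In rising order of the reaction energy in electronic energy between the separate, relaxed molecules of the two sides at ωB97M-V/def2-TZVP//B3LYP-D3(BJ)/def2-SVP in the gas phase: the 3-pyridyl member, -36.0 kcal/mol, and the 4-pyridyl member, -35.6 kcal/mol, about the same; the trifluoromethyl member, -33.4 kcal/mol; the oxazol-2-yl member, -31.0 kcal/mol.

Next, how far have the bonds come at the saddle point? One note on terms will help here. Charges are IAO charges and bond orders are Wiberg bond orders in the IAO basis, at B3LYP-D3(BJ)/def2-SVP. The transition state is early in all four members.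

Look at each new bond in turn. For the contact between the two carbon ends, in rising order of the length of C1-C6 at the transition state: the oxazol-2-yl member, 2.04 Å; the 3-pyridyl member, 2.11 Å, and the 4-pyridyl member, 2.13 Å, about the same; the trifluoromethyl member, 2.17 Å. On the oxygen side, in rising order of the length of O3-C7 at the transition state: the trifluoromethyl member, 2.20 Å; the 4-pyridyl member, 2.37 Å; the 3-pyridyl member, 2.41 Å; the oxazol-2-yl member, 2.47 Å. Try following one member through both lists, and then another.

Three of the members carry a ring on C7, and for each of these the calculation sets the two new bonds against each other. C1-C6 is further along than O3-C7 at the transition state of the oxazol-2-yl member. The two pyridyl rings come next. At the transition state of the 3-pyridyl member, C1-C6 is further along than O3-C7, and at the transition state of the 4-pyridyl member, C1-C6 is further along than O3-C7.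

The charges remain, and here you read member against member. On the oxygen end of the dipole, in rising order of the charge on O3 at the transition state: the oxazol-2-yl member, -0.74 e, and the 3-pyridyl member, -0.73 e, and the 4-pyridyl member, -0.72 e, about the same; the trifluoromethyl member, -0.69 e. At the alkene carbon facing that oxygen, in rising order of the charge on C7 at the transition state: the oxazol-2-yl member, -0.13 e, and the trifluoromethyl member, -0.13 e, about the same; the 3-pyridyl member, -0.08 e, and the 4-pyridyl member, -0.08 e, about the same. For the remaining pair of reacting carbons, the calculation pairs C1 with a charge of -0.44 e at the transition state of the oxazol-2-yl member with C6 with a charge of 0.05 e. It also pairs C1 with a charge of -0.44 e at the transition state of the trifluoromethyl member with C6 with a charge of 0.03 e.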